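At the reactant end of the path, every bond is still as drawn on the left. There are two partners. One is the azide anion `[N-:9]=[N+:4]=[N-:1]`, three nitrogens in a row with N4 in the middle and N9 and N1 at the ends. The other is the sulfonium cation `C[S+:6](C)[CH2:8]c1ccc([N+](=O)[O-])cc1`. In the cation, S6 carries two methyl groups and the benzylic carbon C8, and C8 is bonded to a benzene ring with a nitro group para to it. The drawing puts a plus charge on S6; in the azide, N4 is drawn plus and N9 and N1 minus. Read from left to right, the reaction is `[N-:9]=[N+:4]=[N-:1].C[S+:6](C)[CH2:8]c1ccc([N+](=O)[O-])cc1>>O=[N+]([O-])c1ccc([CH2:8][N:9]=[N+:4]=[N-:1])cc1.C[S:6]C`.

As drawn, from left to right, this step is a bimolecular nucleophilic substitution at an onium salt by an anion.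

The drawing asks for two bond changes at C8: N9-C8 forms and C8-S6 breaks. S6 leaves with its two methyl groups as dimethyl sulfide, `CSC`. The benzylic carbon keeps its ring and now carries the azide chain, `[N-:1]=[N+:4]=[N:9][CH2:8]c1ccc([N+](=O)[O-])cc1`, joined through N9. N1 ends that chain, with N4 between it and N9.

Anyone planning this step has three things open: where the top of the climb lies, how high it is, and whether the sulfur goes ahead of the incoming nitrogen or the two bonds move as one. A word on the bookkeeping: the level is B3LYP-D3(BJ)/ma-def2-SVP (with p functions on hydrogen) in a conductor-like polarizable continuum model of acetonitrile, the energies are given in electronic energy and a barrier is counted from the complex of the two partners, unless something else is named; the geometries were optimised in that medium too. The bond orders are of Wiberg's kind, in the IAO basis.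

Now keep an eye on C8 and its two partners in the change, N9 and S6. 26% into the stretch of the path in which the bonds change, the electronic energy at B3LYP-D3(BJ)/ma-def2-SVP (with p functions on hydrogen) in a conductor-like polarizable continuum model of acetonitrile stands at 11.6 kcal/mol above the complex of the two partners; N9-C8 is 2.46 Å long (bond order 0.11), C8-S6 is 2.22 Å long (0.65).

Where does the transition state lie? 46% of the stretch of the path in which the bonds change lies before the transition state. Early or late is judged here by the bond orders: on average the two forming and breaking bonds have come 42% of their way at the transition state (early under 40%, late over 60%), which makes it central; the place on the way, in per cent of the stretch, is a second measure.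

How much does it cost to get there? The calculation has a barrier of 14.3 kcal/mol at B3LYP-D3(BJ)/ma-def2-SVP (with p functions on hydrogen) in a conductor-like polarizable continuum model of acetonitrile, in electronic energy, above the complex of the two partners. Beside it stands a barrier of 21.8 kcal/mol at ωB97M-V/def2-TZVP//B3LYP-D3(BJ)/ma-def2-SVP (with p functions on hydrogen) in a conductor-like polarizable continuum model of acetonitrile, in electronic energy, above the complex of the two partners.

And at that top, which has come further, N9-C8 or C8-S6? At the transition state, C8-S6 is further along than N9-C8.

Do the two bonds change together or one after the other? Along the path C8-S6 changes before N9-C8.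

At what point of the stretch does each bond reach its midway mark? C8-S6 has made half of its change by 41% of the stretch of the path in which the bonds change, and N9-C8 has made half of its change by 64% of that stretch. Along the path the bonds change in one stage.

Now look at C8 once again, with N9 and S6. 76% into the stretch of the path in which the bonds change, the electronic energy at B3LYP-D3(BJ)/ma-def2-SVP (with p functions on hydrogen) in a conductor-like polarizable continuum model of acetonitrile stands at 6.9 kcal/mol above the complex of the two partners; N9-C8 is 1.87 Å long (bond order 0.61), C8-S6 is 2.74 Å long (0.12). At 76% of that stretch the path is not yet at its end: the energy there lies 20.5 kcal/mol above the minimum at the product end of the path. The step has a -13.6 kcal/mol reaction energy at B3LYP-D3(BJ)/ma-def2-SVP (with p functions on hydrogen) in a conductor-like polarizable continuum model of acetonitrile, in electronic energy, between the minima at the two ends of the path.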